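Two amino groups on one carbon, a hydroxyl group on the nitrogen next to it: you find that twice on the left of this reaction, `N[C:8](N)=[N:2]O.N[C:4](N)=[N:6]O>>N[C:8]1(N)[N:2](O)[C:4](N)(N)[N:6]1O`. What is called its class here: steps of two public data sets, computed anew, whose bonds form, break and change in order between the same elements and in the same pattern as this one's.

What are the two molecules? They are two copies of one compound, hydroxyguanidine, and the labels tell the copies apart. In the one, C8 carries two amino groups and is double-bonded to N2, and N2 carries the hydroxyl group. In the other, C4 carries two amino groups and is double-bonded to N6, and N6 carries the hydroxyl group. Each molecule brings one carbon-nitrogen double bond to the step. What else sits on the reacting atoms? Look closely and you see that C4, C8, N2 and N6 carry no hydrogen at all.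

Which atoms pair up? The new bonds run between the two molecules: C4-N2 forms, and N6-C8 forms. Each carbon takes as its new partner the nitrogen of the other molecule. Two bonds form, and none breaks as drawn. And what becomes of the double bonds? C4-N6 drops to a single bond, and C8-N2 drops to a single bond, in the same step. At the saddle point the reacting atoms form a ring of four atoms. The amino groups and the hydroxyl groups stay on the atoms that carried them, and every atom on the left stands in the product.

What is new in the product? It holds a four-membered ring of alternating carbon and nitrogen, with two amino groups now on each ring carbon and one hydroxyl group on each ring nitrogen.

Counted from the separated molecules: electronic energies, gas phase, geometries from B3LYP-D3(BJ)/def2-SVP throughout. Between B3LYP/def2-SVP and B3LYP-D3(BJ)/def2-SVP this step's barrier moves by -8.6 kcal/mol: from 50.9 kcal/mol to 42.3 kcal/mol. The class's own record, 31 steps computed alike: a median move of -6.5 kcal/mol, eight of ten from -6.9 kcal/mol to -5.5 kcal/mol: this step lies under the lower end of that span. What to allow for on a next step of this class computed alike: 1.0 kcal/mol around the barrier at B3LYP/def2-SVP with the class's median added, as in eight of ten or more of these steps. For this step the sum is 44.4 kcal/mol and the barrier at B3LYP-D3(BJ)/def2-SVP 42.3 kcal/mol: 2.1 kcal/mol apart, outside the allowance; with nothing added the two barriers lie 8.6 kcal/mol apart; this step is one of the 31 steps counted.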